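`O=c1o[cH:5][cH:3][c:2](-c2ccccc2)[cH:8]1.Cl[C:1]#[CH:4]>>O=C1O[C@H:5]2[CH:3]=[C:2](c3ccccc3)[C@@H:8]1[C:1](Cl)=[CH:4]2`

`O=c1o[cH:5][cH:3][c:2](-c2ccccc2)[cH:8]1.[CH:1]#[CH:4]>>O=C1O[C@@H:5]2[CH:3]=[C:2](c3ccccc3)[C@H:8]1[CH:1]=[CH:4]2`

The two reactions shown share their class: either one, taken from left to right as drawn, is a Diels-Alder reaction of a 2-pyrone with an alkyne.

The chloro member and the hydrogen member start from one pyrone, a six-membered ring of the ring oxygen, the carbonyl carbon, C8, C2, C3 and C5, with a phenyl group on C2. That pyrone stands on the left-hand side of each, beside an alkyne with its triple bond between C1 and C4. On the right-hand side of each stands one bicyclic molecule. It has two new bonds, C8-C1 and C5-C4, and no bond between the labelled atoms is gone. These new bonds close a six-membered carbon ring of C1, C4, C5, C3, C2 and C8, and the carbonyl carbon and the ring oxygen span C8 and C5 as a two-atom bridge. The pyrone is drawn here with its carbon-carbon double bonds between C8 and C2 and between C3 and C5. C8-C2 drops to a single bond, C3-C5 drops to a single bond, and C2-C3 rises to a double bond. C1-C4 drops from a triple to a double bond. The one group that is changed stands on C1: chlorine in the chloro member, hydrogen in the hydrogen member. On each side it thus sits on an atom whose bonds change. On the left-hand side that atom is an alkyne carbon, bonded to C4. On the right-hand side it is bonded to C8 through a new bond and doubly to C4.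

Neither the kind of energy nor the medium changes: each number is an electronic reaction energy in the gas phase; a reaction energy is, for both members, the difference between the separate, relaxed molecules of the two sides, left-hand side subtracted from right-hand side; the four numbers rest on the structures optimised at B3LYP-D3(BJ)/def2-SVP; lower means more negative or less positive, and a lower member is named only where the two differ by more than 1.0 kcal/mol.

At B3LYP-D3(BJ)/def2-SVP the chloro member shows a reaction energy of -44.5 kcal/mol, the hydrogen member one of -39.1 kcal/mol; the chloro member's reaction energy is the lower of the two, by 5.4 kcal/mol.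

The reaction energies at B3LYP-D3(BJ)/def2-TZVP are -37.8 kcal/mol (the chloro member) and -32.5 kcal/mol (the hydrogen member); the difference comes to 5.3 kcal/mol, and the lower value belongs to the chloro member.

The hydrogen member's reaction energy less the chloro member's equals the energy of an exchange on paper, in which the hydrogen member's reaction runs forwards and the chloro member's backwards.

From B3LYP-D3(BJ)/def2-SVP to B3LYP-D3(BJ)/def2-TZVP, +6.7 kcal/mol is the shift of the chloro member's reaction energy and +6.6 kcal/mol that of the hydrogen member's: the difference goes from +5.4 kcal/mol to +5.3 kcal/mol, a change of 0.1 kcal/mol.

The count for this class covers 533 pairs built from 315 reactions: a pair's difference changes by a median of 0.5 kcal/mol, against 7.0 kcal/mol for a reaction energy alone, both as sizes; in eight pairs out of ten the change is 1.0 kcal/mol or less; 414 pairs can be ranked at B3LYP-D3(BJ)/def2-SVP, and at B3LYP-D3(BJ)/def2-TZVP the ranking is unchanged in 377, reversed in none and lost, as too close, in 37; this pair was itself counted.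

For one more pair from the class, no correction is applied: the difference at B3LYP-D3(BJ)/def2-SVP is taken over at B3LYP-D3(BJ)/def2-TZVP, and eight times out of ten that misses by 1.0 kcal/mol or less; in 377 of the 414 ranked pairs the lower member stays the same; one reaction energy alone shifts by 7.0 kcal/mol in the median, at least double the 0.5 kcal/mol of a difference; the counts compare one setting with the other and give no verdict on either level.

The rule, applied to this pair, misses by 0.1 kcal/mol, within the 1.0 kcal/mol allowed; and the chloro member keeps the lower reaction energy from B3LYP-D3(BJ)/def2-SVP to B3LYP-D3(BJ)/def2-TZVP.

How often such an estimate holds was counted on some computed cases of the class; for further cases it may hold less often.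

On the same geometries the more reliable ωB97M-V/def2-TZVP gives reaction energies of -45.8 kcal/mol for the chloro member and -40.1 kcal/mol for the hydrogen member.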